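Two bonds have to be made in `CC(=O)/[CH:2]=[N+:1](/C)[O-:4].CS(=O)(=O)[C:8](C)=[CH2:7]>>CC(=O)[C@H:2]1[N:1](C)[O:4][CH2:7][C@:8]1(C)S(C)(=O)=O`: C2-C8 and O4-C7. In the same step C2-N1 drops to a single bond and C8-C7 drops to a single bond. As drawn, from left to right, this step is a 1,3-dipolar cycloaddition of a nitrone to an alkene. On the left, C2 carries the acetyl group, N1 carries a methyl group and a formal positive charge, and O4 carries a formal negative charge. In the other molecule, C8 bears a methyl group and the methylsulfonyl group, and C7 is a methylene end. The product as drawn has no formal charges, and C2, N1, O4, C7 and C8 make up its five-membered ring.

The saddle point and the minima on both sides were optimised at B3LYP-D3(BJ)/def2-SVP. At the saddle point the reacting atoms form a ring of five atoms; the structure is endo, with methylsulfonyl as the reference group, and s-trans at the carbonyl group on C2. Every other level here is a single point on those structures. How high does this saddle point stand at each level, and how far apart are the numbers? What happens to the barrier when the zero moves? The setting, unless another is named: electronic energy, B3LYP-D3(BJ)/def2-SVP, the gas phase, with a barrier measured from the separated molecules.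

Two other levels stand beside the geometry's own. One keeps its basis set and takes another functional. Set against B3LYP-D3(BJ)/def2-SVP, ωB97X-D/def2-SVP//B3LYP-D3(BJ)/def2-SVP raises the barrier, counted from the separated molecules, by 2.5 kcal/mol; both barriers are in electronic energy in the gas phase. The other keeps that second functional and takes another basis set. Set against B3LYP-D3(BJ)/def2-SVP, ωB97X-D/def2-TZVP//B3LYP-D3(BJ)/def2-SVP raises the barrier, counted from the separated molecules, by 10.8 kcal/mol; both barriers are in electronic energy in the gas phase.

Now the barriers themselves, level by level. In the calculation, one set of structures, the saddle point and the minima on both sides as optimised at B3LYP-D3(BJ)/def2-SVP, gives a barrier in electronic energy above the separated molecules in the gas phase of 1.8 kcal/mol at B3LYP-D3(BJ)/def2-SVP, 4.3 kcal/mol at ωB97X-D/def2-SVP and 12.6 kcal/mol at ωB97X-D/def2-TZVP.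

The other end of the path is the product, and the same three levels apply to it. The calculation gives a reaction energy of -31.3 kcal/mol at B3LYP-D3(BJ)/def2-SVP in the gas phase, in electronic energy, between the separate, relaxed molecules of the two sides. Next stands a reaction energy of -38.2 kcal/mol at ωB97X-D/def2-SVP//B3LYP-D3(BJ)/def2-SVP in the gas phase, in electronic energy, between the separate, relaxed molecules of the two sides. The third level has a reaction energy of -29.4 kcal/mol at ωB97X-D/def2-TZVP//B3LYP-D3(BJ)/def2-SVP in the gas phase, in electronic energy, between the separate, relaxed molecules of the two sides.

One question remains, and it concerns the zero. On the reactant side, the two partners also form a complex, a minimum that lies on the way to the saddle point. How high is the saddle point above that complex? The optimised structures yield a 17.5 kcal/mol barrier at B3LYP-D3(BJ)/def2-SVP in the gas phase, in electronic energy, above the complex of the two partners. Counted from the complex of the two partners the barrier in electronic energy at B3LYP-D3(BJ)/def2-SVP in the gas phase is 15.7 kcal/mol higher than counted from the separated molecules. Keep basis-set superposition in mind: with a double-zeta basis, partners that sit close use each other's basis functions, so the complex and the saddle point both come out a few kcal/mol too low relative to the separated molecules.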